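The methylthio member is drawn as `CC(=O)[N-:6]/[N+:1](C)=[N:7]/C(F)(F)F.CS[C:9]#[CH:8]>>CS[C:9]1=[CH:8][N:7](C(F)(F)F)[N:1](C)[N:6]1C(C)=O`, and the methyl member as `CC(=O)[N-:6]/[N+:1](C)=[N:7]/C(F)(F)F.C[C:9]#[CH:8]>>CC(=O)[N:6]1[N:1](C)[N:7](C(F)(F)F)[CH:8]=[C:9]1C`. The pair shown is made of two reactions of a single class: each time, from left to right as drawn, a 1,3-dipolar cycloaddition of an azimine to an alkyne.

Both reactions start from the same azimine, a chain of three nitrogen atoms: N6 carries the acetyl group and a formal negative charge, N1 a methyl group and a formal positive charge, and N7 the trifluoromethyl group, with a double bond N7-N1. Its partner on the left-hand side is in each case a terminal alkyne, with the triple bond C8-C9 and a hydrogen on C8. The right-hand side of each reaction is a single neutral molecule built on a five-membered ring of N1, N7, C8, C9 and N6. Two bonds are new in it, N7-C8 and N6-C9, and they close that ring. N7-N1 drops to a single bond, and C8-C9, triple on the left-hand side, stands as a double bond on the right-hand side. As drawn, no bond between two atoms is gone, and the formal charges on N6 and N1 are absent from the right-hand side. The one group that is changed is the substituent on C9: the methylthio member has a methylthio group there, joined through sulfur, and the methyl member has a methyl group. On the left-hand side that group sits on the alkyne carbon C9, directly on an atom whose bonds change. On the right-hand side it sits on the same atom, now a ring carbon bonded to N6 and doubly bonded to C8.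

Reactants and products keep the structures optimised at B3LYP-D3(BJ)/def2-SVP, at whichever level their energy is computed; either member's reaction energy is a difference between the separate, relaxed molecules of the two sides: right-hand side less left-hand side; lower means more negative or less positive, and a lower member is named only where the two differ by more than 1.0 kcal/mol; neither the kind of energy nor the medium changes: each number is an electronic reaction energy in the gas phase. At B3LYP-D3(BJ)/def2-SVP, -67.2 kcal/mol is computed as the reaction energy of the methylthio member, -67.6 kcal/mol as that of the methyl member; with a difference of 0.4 kcal/mol no lower member is named. The reaction energies at B3LYP-D3(BJ)/def2-TZVP are -56.7 kcal/mol (the methylthio member) and -57.8 kcal/mol (the methyl member); the two differ by 1.1 kcal/mol, with the methyl member the lower. Run the methyl member's reaction forwards and the methylthio member's backwards, on paper: the energy of that exchange is the methyl member's reaction energy less the methylthio member's. Putting B3LYP-D3(BJ)/def2-TZVP in place of B3LYP-D3(BJ)/def2-SVP shifts the methylthio member's reaction energy by +10.5 kcal/mol and the methyl member's by +9.8 kcal/mol; the difference between the two changes by 0.7 kcal/mol, from -0.4 kcal/mol to -1.1 kcal/mol. For 590 counted pairs from 390 reactions of the class, the median shift of a reaction energy is 9.5 kcal/mol in size, the median change of a difference 1.1 kcal/mol; eight in ten differences change by 1.8 kcal/mol or less; for the 463 pairs that can be ranked at B3LYP-D3(BJ)/def2-SVP, the ranking at B3LYP-D3(BJ)/def2-TZVP is the same in 425, reversed in none and too close to call in 38; the pairs counted for the class include this pair. If a further pair from the class is to be judged, take the difference as it stands at B3LYP-D3(BJ)/def2-SVP and use that value at B3LYP-D3(BJ)/def2-TZVP: eight pairs out of ten stay within 1.8 kcal/mol; the ranking is kept in 425 of 463 ranked pairs; for a single reaction energy the median shift is 9.5 kcal/mol: at least twice a difference's 1.1 kcal/mol; agreement between the two settings is counted; the accuracy of either level is a separate matter. The rule, applied to this pair, misses by 0.7 kcal/mol, within the 1.8 kcal/mol allowed; at B3LYP-D3(BJ)/def2-SVP no lower member can be named, while at B3LYP-D3(BJ)/def2-TZVP the methyl member lies lower.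

How often such an estimate holds was counted on some computed cases of the class; for further cases it may hold less often.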